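`CO[C:5]1=[CH:7][C@@H:2]2[C:8](=O)[O:11][C@H:3]1[CH:9]=[C:1]2C(F)(F)F>>O=[C:8]=[O:11].CO[c:5]1[cH:3][cH:9][c:1](C(F)(F)F)[cH:2][cH:7]1`

`O=[C:8]1[C@@H:2]2[C:1](C(F)(F)F)=[CH:9][C@H:3]([O:11]1)[C:5](C(F)(F)F)=[CH:7]2>>O=[C:8]=[O:11].FC(F)(F)[c:1]1[cH:2][cH:7][c:5](C(F)(F)F)[cH:3][cH:9]1`

Read from left to right, both reactions drawn here are of one class: each is a retro-Diels-Alder loss of carbon dioxide from the bicyclic adduct of a 2-pyrone and an alkyne.

The single change between the two structures lies on C5: the methoxy member carries a methoxy group there, and the trifluoromethyl member carries a trifluoromethyl group. The rest of the two structures is identical. Each reactant is a bicyclic lactone whose bridgehead carbons, C2 and C3, each bear one hydrogen. Three bridges of two atoms join them. One is the lactone link: C8, which bears the carbonyl oxygen, is bonded to C2, and O11 is bonded to C3. Another is the double bond between C5 and C7, with C7 bonded to C2 and C5 bonded to C3. The remaining bridge is the double bond between C1 and C9, with C1 bonded to C2 and C9 bonded to C3; C1 carries a trifluoromethyl group in both members.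

In each reaction two bonds break, C2-C8 and C3-O11, and no new bond forms. C8 and O11 leave with the carbonyl oxygen as carbon dioxide, and O11-C8 rises to a double bond. The carbocycle of C1, C2, C7, C5, C3 and C9 remains and becomes a benzene ring. The varied group stands on C5, an atom with no bond made or broken. C5 is bonded directly to C3, one end of the breaking bond C3-O11, and C7 lies between C5 and C2. The methoxy member gives carbon dioxide and a benzene ring with a methoxy group and a trifluoromethyl group para to each other. The trifluoromethyl member gives carbon dioxide and a benzene ring with two trifluoromethyl groups in the same para relation.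

The geometries come from B3LYP-D3(BJ)/def2-SVP for both levels; the zero of both barriers is the reactant at its lowest located minimum; every barrier below is an electronic energy in the gas phase; which barrier is the lower is said only for gaps over 1.0 kcal/mol. The methoxy member's barrier stands at 17.6 kcal/mol and the trifluoromethyl member's at 16.1 kcal/mol at B3LYP-D3(BJ)/def2-SVP, a gap of 1.5 kcal/mol with the trifluoromethyl member as the lower. At ωB97M-V/def2-TZVP the calculation gives 23.0 kcal/mol for the methoxy member and 21.1 kcal/mol for the trifluoromethyl member, a gap of 1.9 kcal/mol with the trifluoromethyl member as the lower. Set against B3LYP-D3(BJ)/def2-SVP, ωB97M-V/def2-TZVP moves the methoxy member's barrier by +5.4 kcal/mol and the trifluoromethyl member's by +5.0 kcal/mol; the gap between the two, counted as the trifluoromethyl member's barrier less the methoxy member's, changes from -1.5 kcal/mol to -1.9 kcal/mol, by 0.4 kcal/mol. Across 329 counted pairs of 247 reactions in this class, a single barrier moves by a median of 4.9 kcal/mol, the gap of a pair by a median of 0.2 kcal/mol, signs left aside; eight of ten gaps stay within 0.4 kcal/mol; of the 129 pairs whose gap is called at B3LYP-D3(BJ)/def2-SVP, the order at ωB97M-V/def2-TZVP is the same in 118, the reverse in none and too close to call in 11; this pair is one of those counted. Turning to a further pair of the class, the gap at ωB97M-V/def2-TZVP is estimated as the gap at B3LYP-D3(BJ)/def2-SVP, plus or minus 0.4 kcal/mol in eight cases of ten; the barriers themselves move at least twice as far: 4.9 kcal/mol in the median against 0.2 kcal/mol; none of these numbers says how accurate either level is. This pair's own move of the gap, 0.4 kcal/mol, lies within the 0.4 kcal/mol that covers eight cases of ten; the trifluoromethyl member has the lower barrier at B3LYP-D3(BJ)/def2-SVP and at ωB97M-V/def2-TZVP alike: the order holds.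

How often such an estimate holds was counted on some computed cases of the class; for further cases it may hold less often.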